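The step as drawn is `C[C:1](=[O:7])[N-:8][N+:3]#[C:4]c1ccncc1>>C[c:1]1[o:7][c:4](-c2ccncc2)[n:3][n:8]1`. On the left, C1 carries a methyl group, has a double bond to O7 and is bonded to N8. N8 bears the formal negative charge and is bonded to N3, which bears the formal positive charge. N3 has a triple bond to C4, and C4 carries a pyridine ring. Oxygen O7 and carbon C4 are the two ends that meet.

C4-O7 forms. In the same step, C1-O7 drops to a single bond, N3-C4 drops to a double bond and N8-C1 rises to a double bond. The product as drawn holds a five-membered ring, and that ring carries the methyl group and the pyridine ring as substituents. As drawn, from left to right, this step is a ring closure of an N-acyl nitrile imine to a 1,3,4-oxadiazole.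

How high is the barrier of this step, and what exactly does that number count? One saddle point can be quoted in several ways, so a convention comes before any value. Energies are given in electronic energy at ωB97M-V/def2-TZVP//B3LYP-D3(BJ)/def2-SVP in the gas phase, unless something else is named, and a barrier is counted from the reactant at its lowest located minimum.

What height does that convention give? The calculation places the saddle point at a barrier in electronic energy above the reactant at its lowest located minimum at ωB97M-V/def2-TZVP//B3LYP-D3(BJ)/def2-SVP in the gas phase that comes to 4.4 kcal/mol.

What happens once the vibrations enter the count? Zero-point energy is the vibrational energy that a molecule retains even in its lowest vibrational state. Counting it, the step has a barrier in electronic energy with zero-point energy above the reactant at its lowest located minimum at ωB97M-V/def2-TZVP//B3LYP-D3(BJ)/def2-SVP in the gas phase that comes to 4.1 kcal/mol. Going from electronic energy to electronic energy with zero-point energy at B3LYP-D3(BJ)/def2-SVP in the gas phase moves the barrier, counted from the reactant at its lowest located minimum, by 0.3 kcal/mol, which counts as about the same.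

The next kind of energy is enthalpy. Here the step has a barrier in enthalpy above the reactant at its lowest located minimum at ωB97M-V/def2-TZVP//B3LYP-D3(BJ)/def2-SVP in the gas phase that comes to 3.4 kcal/mol. Going from electronic energy to enthalpy at B3LYP-D3(BJ)/def2-SVP in the gas phase moves the barrier, counted from the reactant at its lowest located minimum, by 1.0 kcal/mol, which counts as about the same.

And free energy? With every mode treated as harmonic, the calculation arrives at a barrier in free energy (harmonic, 1 atm) above the reactant at its lowest located minimum at ωB97M-V/def2-TZVP//B3LYP-D3(BJ)/def2-SVP in the gas phase that comes to 5.5 kcal/mol. Going from electronic energy to free energy (harmonic, 1 atm) at B3LYP-D3(BJ)/def2-SVP in the gas phase raises the barrier, counted from the reactant at its lowest located minimum, by 1.1 kcal/mol.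

What does the treatment of the low modes do to that value? With those modes handled separately, the step has a barrier in free energy (low modes after Grimme, 1 atm) above the reactant at its lowest located minimum at ωB97M-V/def2-TZVP//B3LYP-D3(BJ)/def2-SVP in the gas phase that comes to 4.9 kcal/mol.

One choice remains within free energy, the standard state. On the other standard state, the harmonic treatment gives a barrier in free energy (harmonic, 1 M) above the reactant at its lowest located minimum at ωB97M-V/def2-TZVP//B3LYP-D3(BJ)/def2-SVP in the gas phase that comes to 5.5 kcal/mol. The treatment of the low modes on that same standard state gives a barrier in free energy (low modes after Grimme, 1 M) above the reactant at its lowest located minimum at ωB97M-V/def2-TZVP//B3LYP-D3(BJ)/def2-SVP in the gas phase that comes to 4.9 kcal/mol.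

From where does the count begin? Each value so far starts from the reactant at its lowest located minimum. The minimum at the reactant end of the path is a starting point of its own. The step then has a barrier in electronic energy above the minimum at the reactant end of the path at ωB97M-V/def2-TZVP//B3LYP-D3(BJ)/def2-SVP in the gas phase that comes to 4.4 kcal/mol.

Where does the step lead once the ring has closed?

The path has a reaction energy in electronic energy between the minima at the two ends of the path at ωB97M-V/def2-TZVP//B3LYP-D3(BJ)/def2-SVP in the gas phase that comes to -43.0 kcal/mol.

It also has a reaction energy in electronic energy between the minima at the two ends of the path at B3LYP-D3(BJ)/def2-SVP in the gas phase that comes to -33.6 kcal/mol.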